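`c1coc(-c2ncc([CH:1]=[O:6])cn2)c1.[RuH:3]<-1<-2<-3<-4<-5<-6([N](S(C)(=O)=O)CC[NH2:5]1)<-[cH]1[cH]2[cH]6[cH]5[cH]3[cH]41`

The benzene ring on ruthenium, the methanesulfonyl group, the furan ring and the pyrimidine ring stay the same on both sides. The sulfonyl nitrogen and N5 also stay bonded to Ru3 throughout. Here is the step: `c1coc(-c2ncc([CH:1]=[O:6])cn2)c1.[RuH:3]<-1<-2<-3<-4<-5<-6([N](S(C)(=O)=O)CC[NH2:5]1)<-[cH]1[cH]2[cH]6[cH]5[cH]3[cH]41>>c1coc(-c2ncc([CH2:1][OH:6])cn2)c1.[Ru:3]<-1<-2<-3<-4<-56([N](S(=O)(C)=O)CC[NH:5]6)<-[cH]6[cH]5[cH]1[cH]4[cH]3[cH]62`. The change drawn is a transfer of two hydrogens, one from ruthenium and one from nitrogen, to a carbonyl group. I begin with the metal and its ligands. In the starting complex Ru3 bears benzene and a mesylated ethylenediamine. Behind both energies and geometries stands a neural network potential, OrbMol v2. I see H3 bonded to Ru3 alone, and H5 bonded to N5. N5 also carries a second hydrogen, and that one stays where it is. The partner is an aldehyde on the pyrimidine ring. C1 carries its own hydrogen and is bonded to O6, which starts with no hydrogen at all. The furan ring is bonded to the pyrimidine carbon between both ring nitrogens. The drawing ends with a primary alcohol on the pyrimidine ring, beside a ruthenium complex that keeps its diamine and its benzene. As the drawing has it, C1-H3 and O6-H5 form, and Ru3-H3 and N5-H5 break. I have questions now. How do the partners lie before anything moves? How far has each hydrogen travelled at the top of the barrier? Do the hydrogens move in one stretch, or does the path stop between them? What does the climb cost, and where does the step end? I take the shape first. At the start and at the end the two drawn molecules make up one complex. In the arrangement computed, the aromatic ring on C1 faces the ring ligand of Ru3. Bond lengths at the start and the end are left out, as too few were checked. Ru3-H3 measures 1.97 Å at the top of the barrier, and C1-H3 is 1.20 Å at the top of the barrier. N5-H5 is 1.18 Å at the top of the barrier, and at the top of the barrier O6-H5 stands at 1.32 Å. O6-C1 stands at 1.33 Å at the top of the barrier, and Ru3-N5 is 2.08 Å at the top of the barrier. The angle Ru3-H3-C1 measures 145° at the top of the barrier, and the angle N5-H5-O6 is 168° at the top of the barrier. The hydride still bridges metal and carbon at the saddle point, nearer to carbon, while the proton is on the move. A stop on the way, at an ion pair in which only the hydride has moved, is not ruled out by this method, and it would mean a second saddle point. I turn to the energies. OrbMol v2 was fitted to ωB97M-V/def2-TZVPD, and a small network taught at that level on similar steps corrected its electronic energies. Zero-point energy is left out of the electronic energies, and a hydrogen moves in this step. Gas-phase electronic energy is meant, counted from the starting form. I read a 13.8 kcal/mol barrier. The start is one located arrangement of the partners, in one conformer, which need not be the lowest. The step ends 1.9 kcal/mol below its start, and I note 15.7 kcal/mol for the reverse step. This is one step of the cycle, from a complex taken as already formed.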